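Here is the step: `C/[N+:5]([O-:2])=[CH:1]/C#N.C[C:8](C)=[N:6]C(F)(F)F>>C[N:5]1[O:2][C:8](C)(C)[N:6](C(F)(F)F)[C@H:1]1C#N`.

Two bonds have to form: C1-N6 and O2-C8. No bond breaks outright as drawn. C1-N5 drops to a single bond, and N6-C8 drops to a single bond. I check the atoms. C1 carries the cyano group and a hydrogen. N5 carries a methyl group and the positive formal charge, and O2 carries the negative one. C8 carries two methyl groups, and N6 carries the trifluoromethyl group. In the drawn product, N5, O2, C8, N6 and C1 make up a ring of five atoms, and both formal charges are gone.

The step drawn here, read from left to right, is a 1,3-dipolar cycloaddition of a nitrone to an imine.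

Now the calculation. The saddle point and the minima on both sides were optimised at B3LYP-D3(BJ)/def2-SVP. At the saddle point the reacting atoms form a ring of five atoms, and the arrangement is endo. Every other level here is a single point on those structures. I have three questions. How high is the barrier where the geometry was found? What does each other level give for it? And how far does each of those numbers stand from the first?

One convention first: unless something else is named, barriers are counted from the separated molecules and given in electronic energy, in the gas phase, at B3LYP-D3(BJ)/def2-SVP.

I start where the geometry was found. The calculation gives a barrier of 7.2 kcal/mol at B3LYP-D3(BJ)/def2-SVP in the gas phase, in electronic energy, above the separated molecules. I take the single points one at a time. The first carries a barrier of 17.0 kcal/mol at B3LYP/6-31G(d)//B3LYP-D3(BJ)/def2-SVP in the gas phase, in electronic energy, above the separated molecules. The second has a barrier of 7.6 kcal/mol at B3LYP-D3(BJ)/6-31G(d)//B3LYP-D3(BJ)/def2-SVP in the gas phase, in electronic energy, above the separated molecules. The third brings a barrier of 15.0 kcal/mol at B3LYP-D3(BJ)/def2-TZVP//B3LYP-D3(BJ)/def2-SVP in the gas phase, in electronic energy, above the separated molecules. I turn to another name on the same structures. The fourth yields a barrier of 9.1 kcal/mol at M06-2X/6-311+G(d,p)//B3LYP-D3(BJ)/def2-SVP in the gas phase, in electronic energy, above the separated molecules. The fifth and last comes with a barrier of 12.5 kcal/mol at PBE0-D3(BJ)/def2-TZVP//B3LYP-D3(BJ)/def2-SVP in the gas phase, in electronic energy, above the separated molecules.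

Now the whole step, from the two molecules to the ring. What energy does each level assign to it? I begin again where the geometry was found, with a reaction energy of -20.2 kcal/mol at B3LYP-D3(BJ)/def2-SVP in the gas phase, in electronic energy, between the separate, relaxed molecules of the two sides. The first single point carries a reaction energy of -11.5 kcal/mol at B3LYP/6-31G(d)//B3LYP-D3(BJ)/def2-SVP in the gas phase, in electronic energy, between the separate, relaxed molecules of the two sides. The second has a reaction energy of -20.0 kcal/mol at B3LYP-D3(BJ)/6-31G(d)//B3LYP-D3(BJ)/def2-SVP in the gas phase, in electronic energy, between the separate, relaxed molecules of the two sides. The third brings a reaction energy of -10.8 kcal/mol at B3LYP-D3(BJ)/def2-TZVP//B3LYP-D3(BJ)/def2-SVP in the gas phase, in electronic energy, between the separate, relaxed molecules of the two sides. The fourth yields a reaction energy of -25.5 kcal/mol at M06-2X/6-311+G(d,p)//B3LYP-D3(BJ)/def2-SVP in the gas phase, in electronic energy, between the separate, relaxed molecules of the two sides. The fifth comes with a reaction energy of -19.3 kcal/mol at PBE0-D3(BJ)/def2-TZVP//B3LYP-D3(BJ)/def2-SVP in the gas phase, in electronic energy, between the separate, relaxed molecules of the two sides.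

Back to the barrier. How far does each single point stand from the level of the geometry? I keep the same order.

With B3LYP-D3(BJ)/def2-SVP as the reference, B3LYP/6-31G(d)//B3LYP-D3(BJ)/def2-SVP gives a barrier, counted from the separated molecules, that is 9.8 kcal/mol higher, in electronic energy in the gas phase. Next, with B3LYP-D3(BJ)/def2-SVP as the reference, B3LYP-D3(BJ)/6-31G(d)//B3LYP-D3(BJ)/def2-SVP moves the barrier, counted from the separated molecules, by no more than 0.4 kcal/mol, in electronic energy in the gas phase: the two values count as about the same. Then, with B3LYP-D3(BJ)/def2-SVP as the reference, B3LYP-D3(BJ)/def2-TZVP//B3LYP-D3(BJ)/def2-SVP gives a barrier, counted from the separated molecules, that is 7.8 kcal/mol higher, in electronic energy in the gas phase. On to the fourth: with B3LYP-D3(BJ)/def2-SVP as the reference, M06-2X/6-311+G(d,p)//B3LYP-D3(BJ)/def2-SVP gives a barrier, counted from the separated molecules, that is 1.9 kcal/mol higher, in electronic energy in the gas phase. And for the fifth, with B3LYP-D3(BJ)/def2-SVP as the reference, PBE0-D3(BJ)/def2-TZVP//B3LYP-D3(BJ)/def2-SVP gives a barrier, counted from the separated molecules, that is 5.3 kcal/mol higher, in electronic energy in the gas phase.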